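The bonds to make and break can be read off `C[SiH:5](C)[O:2]/[CH:3]=[CH:1]\[C:9](c1ccccc1)=[O:8]>>C[SiH:5](C)[O:8]/[C:9](c1ccccc1)=[CH:1]\[CH:3]=[O:2]`: O8-Si5 forms and O2-Si5 breaks. As drawn, from left to right, this step is a 1,5-shift of a silyl group between the two oxygens of a silyl enol ether of a 1,3-dicarbonyl compound.

The reactant holds a chain of five heavy atoms that carry the change: O2, C3, C1, C9 and O8. Si5 is bonded to O2 at one end of that chain. Besides O2, Si5 carries two methyl groups and one hydrogen, and these three stay on silicon through the step. O2 is joined by a single bond to C3, a carbon with one hydrogen, and C3 is joined by a double bond to C1, which also has one hydrogen. C1 is joined by a single bond to C9, the carbonyl carbon of a ketone, and O8 is the oxygen of that ketone. C9 also bears a phenyl ring. As drawn, O2 and C9 stand on the same side of the C1-C3 double bond. O8 carries no silicon in the reactant. Every atom in the drawn reactant and product is neutral, and the two structures are isomers.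

Beside the two silicon-oxygen bonds, four bonds of the chain change as drawn. C3-O2 rises to a double bond and C9-C1 rises to a double bond. O8-C9 drops to a single bond and C1-C3 drops to a single bond.

New in the product are an aldehyde at C3, whose oxygen is O2, and a silyl enol ether at the other end of the chain, where O8 now bears Si5 and C9 is double-bonded to C1 and keeps its phenyl ring. O8 and C3 stand on the same side of the new double bond.

Counted from the reactant at its lowest located minimum; in this class one molecule passes through the saddle point; all at B3LYP-D3(BJ)/def2-SVP, geometries and harmonic frequencies too, as an ideal gas at 298.15 K and 1 atm. The Gibbs free energy of activation is the electronic barrier plus the changes in zero-point energy and thermal enthalpy, plus the entropy term, which is minus the temperature times the change in entropy. A correction of +2.2 kcal/mol leads from 7.7 kcal/mol in electronic energy to 9.9 kcal/mol in free energy. One molecule keeps its translation and nearly all its rotation: the entropy term alone comes to +3.1 kcal/mol. Over 106 counted reactions of the class: a median of +1.2 kcal/mol, +0.4 kcal/mol to +2.2 kcal/mol for four in five; here it lies at the upper end of that range. For a further reaction of the class: its electronic barrier plus 1.2 kcal/mol, margin 1.0 kcal/mol: enough in at least four of five counted reactions. For this reaction the sum is 8.9 kcal/mol, the computed barrier 9.9 kcal/mol: a gap of 1.0 kcal/mol, inside the margin.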